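Exam question: how high is the barrier of the step `C[c:5]1[n:9][n:7](-c2ccccc2Cl)[c:2](=O)[o:3]1>>C[C:5]#[N+:9][N-:7]c1ccccc1Cl.O=[C:2]=[O:3]`, and which number is meant by "the barrier"?

The bonds to be broken are C5-O3 and N7-C2, and the drawing makes no bond between atoms that stood apart. The reactant `C[c:5]1[n:9][n:7](-c2ccccc2Cl)[c:2](=O)[o:3]1` holds a ring of five atoms. C2-O3 rises to a double bond, and C2 and O3 leave with the carbonyl oxygen as `O=C=O`. The remaining fragment is `C[C:5]#[N+:9][N-:7]c1ccccc1Cl`, with C5-N9 drawn as a triple bond, a positive formal charge on N9 and a negative formal charge on N7. As drawn, from left to right, this step is a loss of carbon dioxide from a 1,3,4-oxadiazol-2(3H)-one to a nitrile imine.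

How high is the saddle point between these two ends, and how does its height depend on the way it is counted? What follows is electronic energy at ωB97M-V/def2-TZVP on geometries from B3LYP-D3(BJ)/def2-SVP in the gas phase wherever nothing else is named, with each barrier counted from the reactant at its lowest located minimum. Counted in this way, the step has a 57.0 kcal/mol barrier in electronic energy above the reactant at its lowest located minimum at ωB97M-V/def2-TZVP//B3LYP-D3(BJ)/def2-SVP in the gas phase.

What happens to that number when the bare electronic energy gives way to other kinds of energy? Zero-point energy is the opening correction, and the step then shows a 53.6 kcal/mol barrier in electronic energy with zero-point energy above the reactant at its lowest located minimum at ωB97M-V/def2-TZVP//B3LYP-D3(BJ)/def2-SVP in the gas phase. Enthalpy comes next, with a 54.5 kcal/mol barrier in enthalpy above the reactant at its lowest located minimum at ωB97M-V/def2-TZVP//B3LYP-D3(BJ)/def2-SVP in the gas phase. Free energy brings a 52.1 kcal/mol barrier in free energy (harmonic, 1 atm) above the reactant at its lowest located minimum at ωB97M-V/def2-TZVP//B3LYP-D3(BJ)/def2-SVP in the gas phase.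

The treatment of low modes after Grimme places the entropy of each vibration between that of a harmonic oscillator and that of a free rotor, closer to the rotor the softer the vibration, and it leaves zero-point energy and enthalpy harmonic. Treated this way, the step shows a 52.6 kcal/mol barrier in free energy (low modes after Grimme, 1 atm) above the reactant at its lowest located minimum at ωB97M-V/def2-TZVP//B3LYP-D3(BJ)/def2-SVP in the gas phase.

The standard state is the remaining choice among the kinds of energy. One value for the other standard state is a 52.1 kcal/mol barrier in free energy (harmonic, 1 M) above the reactant at its lowest located minimum at ωB97M-V/def2-TZVP//B3LYP-D3(BJ)/def2-SVP in the gas phase. Its counterpart is a 52.6 kcal/mol barrier in free energy (low modes after Grimme, 1 M) above the reactant at its lowest located minimum at ωB97M-V/def2-TZVP//B3LYP-D3(BJ)/def2-SVP in the gas phase.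

What do other levels of theory make of the same structures? Keeping the structures of the saddle point and of the minima on both sides as B3LYP-D3(BJ)/def2-SVP gave them, the barrier in electronic energy above the reactant at its lowest located minimum in the gas phase is 50.8 kcal/mol at B3LYP-D3(BJ)/def2-SVP, 55.1 kcal/mol at M06-2X/6-311+G(d,p), 58.8 kcal/mol at M06-2X/6-31G(d), 55.9 kcal/mol at M06-2X/def2-TZVP and 57.0 kcal/mol at ωB97M-V/def2-TZVP.

Each of these can also be placed against the level that supplied the geometries. For this saddle point, set against B3LYP-D3(BJ)/def2-SVP, M06-2X/def2-TZVP//B3LYP-D3(BJ)/def2-SVP raises the barrier, counted from the reactant at its lowest located minimum, by 5.1 kcal/mol, both in electronic energy in the gas phase. On the same structures, set against B3LYP-D3(BJ)/def2-SVP, M06-2X/6-311+G(d,p)//B3LYP-D3(BJ)/def2-SVP raises the barrier, counted from the reactant at its lowest located minimum, by 4.3 kcal/mol, both in electronic energy in the gas phase. Likewise, set against B3LYP-D3(BJ)/def2-SVP, M06-2X/6-31G(d)//B3LYP-D3(BJ)/def2-SVP raises the barrier, counted from the reactant at its lowest located minimum, by 8.0 kcal/mol, both in electronic energy in the gas phase.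

The medium is the last variation. Going from the gas phase to a conductor-like polarizable continuum model of acetonitrile at B3LYP-D3(BJ)/def2-SVP, in electronic energy, lowers the barrier, counted from the reactant at its lowest located minimum, by 2.6 kcal/mol, and going from the gas phase to the SMD (solvation model based on density) continuum model of acetonitrile at B3LYP-D3(BJ)/def2-SVP, in electronic energy, lowers the barrier, counted from the reactant at its lowest located minimum, by 2.5 kcal/mol. For the other solvent, going from the gas phase to a conductor-like polarizable continuum model of toluene at B3LYP-D3(BJ)/def2-SVP, in electronic energy, lowers the barrier, counted from the reactant at its lowest located minimum, by 1.4 kcal/mol, and going from the gas phase to the SMD (solvation model based on density) continuum model of toluene at B3LYP-D3(BJ)/def2-SVP, in electronic energy, lowers the barrier, counted from the reactant at its lowest located minimum, by 1.4 kcal/mol.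

Where does the step lead? The step has a reaction energy in electronic energy between the minima at the two ends of the path at B3LYP-D3(BJ)/def2-SVP in the gas phase that comes to 34.9 kcal/mol. It also has a reaction energy in electronic energy between the minima at the two ends of the path at ωB97M-V/def2-TZVP//B3LYP-D3(BJ)/def2-SVP in the gas phase that comes to 42.7 kcal/mol.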